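`C[CH:6]=[N+:9]=[N-:2].C[C:8](CO)=[CH2:4]`

Five reacting atoms make up the ring in which the bonds change: C6, N9 and N2 of the diazo compound, and C4 and C8 of the alkene. The step as drawn is `C[CH:6]=[N+:9]=[N-:2].C[C:8](CO)=[CH2:4]>>C[C@H:6]1[N:9]=[N:2][CH2:4][C@:8]1(C)CO`. As drawn, from left to right, this step is a 1,3-dipolar cycloaddition of a diazo compound to an alkene. In `C[CH:6]=[N+:9]=[N-:2]` the chain of three atoms runs from C6 through N9 to the terminal N2; N9 bears the formal positive charge, N2 the formal negative charge, and C6 carries a methyl group and one hydrogen. In `C[C:8](CO)=[CH2:4]` the double bond joins the methylene end C4 to C8, which carries a methyl group and a hydroxymethyl group. Two new bonds close the ring, C6-C8 and N2-C4. C6-N9 drops to a single bond, and C8-C4 drops to a single bond. In `C[C@H:6]1[N:9]=[N:2][CH2:4][C@:8]1(C)CO` the five-membered ring runs through C6, N9, N2, C4 and C8 and back to C6, with a double bond between the two nitrogen atoms. C6 and C8 are stereocentres, C8 now bears four carbon substituents, and the drawing shows no formal charge on any atom.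

Energies and bond orders need a convention before the path can be followed. In what follows, the level is B3LYP-D3(BJ)/def2-SVP in the gas phase, the energies are given in electronic energy and a barrier is counted from the complex of the two partners, unless something else is named. For the bonds, the charges are IAO charges and the bond orders are of Wiberg's kind, in the IAO basis. Two distances tell the course of the step, those of the atom pairs C6 with C8 and N2 with C4. Once 4% of the stretch of the path in which the bonds change lies behind, the electronic energy at B3LYP-D3(BJ)/def2-SVP in the gas phase has come to 10.3 kcal/mol above the complex of the two partners; C6-C8 measures 2.70 Å (bond order 0.06), N2-C4 measures 2.60 Å (0.06). Where does the transition state lie on this path? The transition state lies at 41% of the stretch of the path in which the bonds change. How high does the path climb to it? The climb comes out as a 19.7 kcal/mol barrier in electronic energy above the complex of the two partners at B3LYP-D3(BJ)/def2-SVP in the gas phase. Beside it stands a 21.3 kcal/mol barrier in electronic energy above the complex of the two partners at ωB97M-V/def2-TZVP//B3LYP-D3(BJ)/def2-SVP in the gas phase. How far have the bond changes come at that saddle point? Judged by how far the bond changes have come at the transition state, 34% on average (under 40% early, over 60% late), the transition state is early; the per cent of the stretch says where it lies on the way, which is another measure. The path has a single stage.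

Past the transition state, the pairs to read are again C6 with C8 and N2 with C4. Once 96% of the stretch of the path in which the bonds change lies behind, the electronic energy at B3LYP-D3(BJ)/def2-SVP in the gas phase has come to 17.3 kcal/mol below the complex of the two partners; C6-C8 measures 1.66 Å (bond order 0.91), N2-C4 measures 1.67 Å (0.90). From the point at 96% of that stretch the energy has 9.3 kcal/mol yet to fall to the minimum at the product end of the path. For the whole step, the calculation gives a reaction energy that comes to -26.6 kcal/mol in electronic energy between the minima at the two ends of the path at B3LYP-D3(BJ)/def2-SVP in the gas phase. This step's reaction energy is better taken from ωB97M-V/def2-TZVP, which on the same geometries gives -34.8 kcal/mol.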